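Take the small ring in the step below: when the path reaches its saddle point, how long are the two ring bonds that have to go, and how high does that point stand? Here is the step, with its labels: `CC[O:9][C@@:7]1(CC2CCC2)[N:8]=[N:6]1>>CC[O:9][C:7]CC1CCC1.[N:8]#[N:6]`.

The step drawn here, read from left to right, is a loss of dinitrogen from a diazirine to a carbene.

Now read the left-hand side slowly. The molecule holds a three-membered ring of one carbon and two nitrogens, with a double bond between the nitrogens. It also holds a four-membered ring of carbons, which hangs on a methylene group. The ring carbon is C7, and you will see that it has four neighbours: N8, N6, O9 of the ethoxy group, and that methylene carbon. What do you see on the right? C7 keeps just two neighbours, O9 and the methylene carbon, while N8 and N6 leave as a molecule of their own. So which bonds must break? C7-N8 and C7-N6. Nothing new has to form, and N8-N6 rises to a triple bond.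

That leaves you with open questions. Do the two ring bonds stretch evenly? Does the path have one stage or two? And what happens at O9, the atom right beside C7?

Begin at the start of the path, where the optimised structure has a C7-N8 distance of 1.46 Å at the reactant end of the path and a C7-N6 distance of 1.46 Å. Now go to the saddle point. There, C7-N8 at the transition state, 1.72 Å, is shorter than C7-N6, 2.02 Å. Distances tell you only part of the story, so let us bring in bonding. Here, the charges are IAO charges and the bond orders are of Wiberg's kind, in the IAO basis, at B3LYP-D3(BJ)/def2-SVP. At the saddle point, the bond order of C7-N8 at the transition state, 0.68, is larger than that of C7-N6, 0.52. How far has each bond travelled? C7-N8 has made 28% of its change in bond order at the transition state, and C7-N6 has made 45% of its change in bond order. Where does that put the saddle point between the two ends? On average the two breaking bonds stand at 36% of their change in bond order, and the transition state is early. As for the shape of the path, along the path the bonds change in one stage.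

What about the neighbouring bonds? The same structure carries an N8-N6 bond order of 2.32 at the transition state and an O9-C7 bond order of 1.26. And what charge does C7 hold as its ring opens? The calculation places 0.33 e on C7 at the reactant end of the path, then 0.16 e on C7 at the transition state.

Now for the energy, and you need the ground rules for it. Here is the setting, unless another is named: electronic energy, ωB97M-V/def2-TZVP//B3LYP-D3(BJ)/def2-SVP, the gas phase, with a barrier measured from the reactant at its lowest located minimum. How high is the climb? The calculation arrives at a 30.0 kcal/mol barrier above the reactant at its lowest located minimum, in electronic energy at ωB97M-V/def2-TZVP//B3LYP-D3(BJ)/def2-SVP in the gas phase. And where does the step end? It closes with a reaction energy that comes to -1.5 kcal/mol between the separate, relaxed molecules of the two sides, in electronic energy at ωB97M-V/def2-TZVP//B3LYP-D3(BJ)/def2-SVP in the gas phase.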